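Which bonds change in the step `CC(=O)[C:9]#[N+:7][O-:5].FC(F)(F)C(F)(F)[CH:3]=[CH2:1]>>CC(=O)[C:9]1=[N:7][O:5][C@@H:3](C(F)(F)C(F)(F)F)[CH2:1]1`, and how high is its barrier?

The bonds change in a ring of five atoms at the saddle point: C9, N7 and O5 of one reactant, C3 and C1 of the other. One reactant, `CC(=O)[C:9]#[N+:7][O-:5]`, is a nitrile oxide bearing an acetyl group: the carbonyl carbon of that group is bonded to C9, C9 is joined to N7 by a triple bond, and N7 is joined to O5 by a single bond. As drawn, N7 bears a positive charge and O5 a negative one. The other reactant, `[CH2:1]=[CH:3]C(F)(F)C(F)(F)F`, is an alkene with a pentafluoroethyl group on C3; C3 carries one hydrogen and C1, the methylene end, carries two.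

The two ends of the chain C9, N7, O5 meet the two ends of the double bond: C9 pairs with C1, and O5 pairs with C3. So C9-C1 forms as a new carbon-carbon bond and O5-C3 forms as a new carbon-oxygen bond. In the same step C9-N7 drops to a double bond and C1-C3 drops to a single bond. N7-O5 is drawn as a single bond on both sides, and the formal charges on N7 and O5 are gone in the product. That product, `CC(=O)[C:9]1=[N:7][O:5][C@@H:3](C(F)(F)C(F)(F)F)[CH2:1]1`, is a five-membered ring of C9, N7, O5, C3 and C1 with its one ring double bond between C9 and N7. The acetyl group stays on C9, the pentafluoroethyl group stays on C3, and C3 is a stereocentre as drawn, bonded to O5, C1, the side chain and one hydrogen. C1 is a ring methylene between C3 and C9. Every atom of both reactants is found in the product, and nothing leaves.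

How high is the barrier to this addition? Energies are electronic, at B3LYP-D3(BJ)/def2-SVP; the barrier is counted from the complex of the two partners; each number in a solvent rests on single points at the gas-phase geometries and is set against the gas phase; 0.5 kcal/mol or less counts as about the same. For the step as drawn, the calculation gives a barrier of 11.9 kcal/mol in the gas phase. With the conductor-like model, acetonitrile lowers the barrier by 1.0 kcal/mol; toluene lowers it by 0.6 kcal/mol. With SMD, acetonitrile lowers the barrier by 1.1 kcal/mol; toluene lowers it by 0.3 kcal/mol: the second counts as about the same as in the gas phase. Which of the two continuum models is used, the conductor-like one or SMD, moves the barrier by no more than 0.5 kcal/mol for either solvent. By charge is meant the IAO charge. The labelled atoms are C9, N7 and O5 of the nitrile oxide unit and C1 and C3 of the alkene unit; at them C9-C1 and O5-C3 form, C9-N7 drops to a double bond and C1-C3 drops to a single bond. At the transition state the labelled atoms bear 0.19 e less charge, signs aside, than at the reactant end of the path. Of every 100 steps computed alike whose labelled atoms bear over 0.10 e less charge, signs aside, at the transition state, acetonitrile in the conductor-like model lowers the barrier in 31, leaves it about the same in 35 and raises it in 34: this step is one of the 31 with the lower barrier; in SMD acetonitrile lowers this step's barrier.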